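Bonds to make and break, by label, in `C1CCC([C@H:6]([O:2][CH:1]=[CH2:9])[CH:4]=[CH2:5])C1>>C1CCC(/[CH:6]=[CH:4]\[CH2:5][CH2:9][CH:1]=[O:2])C1`.

As drawn, from left to right, this step is a Claisen-type [3,3]-sigmatropic rearrangement of an allyl vinyl or allyl aryl ether, sulfide or amine.

C9-C5 forms and O2-C6 breaks. Those are the two bonds that appear or vanish; the other four changes are changes of order. The reactant is a neutral ether, with O2 linking two carbon fragments. On one side sits a vinyl unit: C1 bears one hydrogen and is double-bonded to C9, a terminal methylene. On the other side O2 is attached to C6, a drawn stereocentre carrying four different groups: hydrogen, O2, a cyclopentyl ring and C4. C4 bears one hydrogen and is double-bonded to C5, the other terminal methylene. So the reacting atoms make up an open chain of six, running C9, C1, O2, C6, C4, C5, with an alkene at each end. The two terminal methylene carbons are the atoms that have to join. At the saddle point these six reacting atoms form a ring, and its shape is a chair.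

C1-O2 rises to a double bond and C6-C4 rises to a double bond. C9-C1 drops to a single bond and C4-C5 drops to a single bond. The product is a neutral aldehyde: C1 now carries O2 as its carbonyl oxygen, and C9 and C5 are a pair of methylene carbons linking C1 to C4. The alkene between C6 and C4 is drawn cis, with the cyclopentyl ring and C5 on the same side. C6 now bears three groups, and the drawn stereocentre is gone. The five carbons of the cyclopentyl ring take no part in any of these changes.

The geometries come from B3LYP-D3(BJ)/def2-SVP; the barriers, electronic energies in the gas phase, count from the reactant at its lowest located minimum. This step's barrier is 33.4 kcal/mol at M06-2X/def2-TZVP and 32.6 kcal/mol at ωB97M-V/def2-TZVP: it moves by -0.8 kcal/mol. That move has a median of -1.1 kcal/mol in its class (2,091 steps computed alike) and runs from -1.6 kcal/mol to -0.2 kcal/mol in eight of ten: this step lies inside that span. A next step of this class computed alike: its barrier at M06-2X/def2-TZVP plus the class's median, give or take 0.9 kcal/mol, is what to expect at ωB97M-V/def2-TZVP: it held in eight of ten or more of these steps. For this step the sum is 32.3 kcal/mol and the barrier at ωB97M-V/def2-TZVP 32.6 kcal/mol: 0.3 kcal/mol apart, within the allowance.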